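The forecaster saw the structures, the bonds that change, the level and the medium, and it saw no number from the calculation: no energy, no distance and no bond order. The step in question is drawn as `C=C[C:5](C(=O)OC)=[N+:7]=[N-:2].CCOC[C:3]#[CH:1]>>C=C[C@@:5]1(C(=O)OC)[N:7]=[N:2][C:3](COCC)=[CH:1]1`. The step drawn here, read from left to right, is a 1,3-dipolar cycloaddition of a diazo compound to an alkyne. Partner A is `C=C[C:5](=[N+:7]=[N-:2])C(=O)OC`, which bears N2, C5 and N7, and partner B is `[CH:1]#[C:3]COCC`, which bears C1 and C3.

The drawing alone gives a good deal. C5 stands at one end of the diazo unit, N7 in its middle and N2 at its other end, and C5 also carries a vinyl group and an ester group. In the alkyne, C1 bears a hydrogen atom, while C3 bears a methylene group with an ethoxy group on it. Two bonds form, C5-C1 and N2-C3, and they close a ring of five atoms: C5, N7, N2, C3 and C1. In the drawn product C1-C3 has dropped to a double bond and C5-N7 has dropped to a single bond.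

The forecaster reasoned that the ester group on C5 would stabilise the dipole and make it less reactive. It judged that the alkyne was not strongly activated. On both counts it expected a barrier raised above that of the simplest cases. The forecaster argued that C5 would be the more nucleophilic end and that C1 would be the more exposed alkyne carbon. It expected C5-C1 to be the shorter of the two forming bonds at the transition state, and it expected N2-C3 to stay noticeably longer. Both distances should remain long, and the forecaster concluded that the transition state would be reactant-like and early.

Geometry is the natural place to begin with the calculation. Here the path has a single stage, and its saddle point carries a single imaginary frequency of 454i cm-1. C5-C1 makes up 56% of the stretching of the two forming bonds in the imaginary mode, and N2-C3 makes up 44% of the stretching of the two forming bonds in the imaginary mode. The optimised structure has a C5-C1 distance of 2.21 Å at the transition state. The forecast of 2.22 Å for C5-C1 proved 0.01 Å too long, which counts as a hit. The nitrogen end of the ring shows an N2-C3 distance of 2.19 Å. The forecast of 2.55 Å for N2-C3 proved 0.36 Å too long. The closed ring has a C5-C1 distance of 1.51 Å at the product end of the path and an N2-C3 distance of 1.43 Å.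

Distances alone leave open how far the bonding has come, and that question needs a convention of its own. Charges are IAO charges and bond orders are Wiberg bond orders in the IAO basis, at B3LYP-D3(BJ)/def2-SVP. For the two new bonds, the bond order of C5-C1 at the transition state, 0.30, and that of N2-C3, 0.31, are about the same. C5-C1 has made 31% of its change in bond order at the transition state, and N2-C3 has made 28% of its change in bond order. On average the two forming bonds stand at 30% of their change in bond order. The multiple bonds of the two partners appear as C5-N7 with a bond order of 1.19, C1-C3 with a bond order of 2.49 and N7-N2 with a bond order of 2.28. On the look of the saddle point, the blind forecast that the transition state would be early holds: the transition state is early.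

Charge also moves between the two molecules. Partner A has given up 0.04 e of charge at the transition state, and partner B has taken up 0.04 e of charge at the transition state. The frontier orbitals of the two partners come next. The gap from the HOMO of partner B to the LUMO of partner A at B3LYP-D3(BJ)/def2-SVP, 5.2 eV, is smaller than the gap from the HOMO of partner A to the LUMO of partner B at B3LYP-D3(BJ)/def2-SVP, 6.8 eV.

The energy of the step is the remaining question, and its terms have to be fixed before any figure is given: here the level is ωB97M-V/def2-TZVP//B3LYP-D3(BJ)/def2-SVP in the gas phase, energies are told in electronic energy with zero-point energy and a barrier is measured from the complex of the two partners, save where something else is named. Partner A enters the transition state with an electronic distortion energy of partner A of 22.1 kcal/mol at B3LYP-D3(BJ)/def2-SVP in the gas phase. Partner B enters it with an electronic distortion energy of partner B of 10.1 kcal/mol at B3LYP-D3(BJ)/def2-SVP in the gas phase. Set against these two costs is an electronic interaction energy of -16.9 kcal/mol between the two distorted partners at the transition state at B3LYP-D3(BJ)/def2-SVP in the gas phase. The step as a whole comes out with a reaction energy of -35.8 kcal/mol between the minima at the two ends of the path, in electronic energy with zero-point energy at ωB97M-V/def2-TZVP//B3LYP-D3(BJ)/def2-SVP in the gas phase. A first figure for the climb is a barrier that comes to 15.4 kcal/mol above the separated molecules, in electronic energy at B3LYP-D3(BJ)/def2-SVP in the gas phase. In the convention of this account, the climb is a barrier that comes to 23.0 kcal/mol above the complex of the two partners, in electronic energy with zero-point energy at ωB97M-V/def2-TZVP//B3LYP-D3(BJ)/def2-SVP in the gas phase. The blind forecast of 19.5 kcal/mol for the barrier in electronic energy with zero-point energy above the complex of the two partners at ωB97M-V/def2-TZVP//B3LYP-D3(BJ)/def2-SVP in the gas phase proved 3.5 kcal/mol too low.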